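The labelled reaction `C/[N+:9]([CH2-:7])=[CH:8]\C#N.C[C:4]#[C:3]Br>>C[N:9]1[CH2:7][C:4](C)=[C:3](Br)[C@H:8]1C#N` requires two new bonds, C8-C3 and C7-C4. C3-C4 drops to a double bond from the triple bond of the alkyne. As drawn, from left to right, this step is a 1,3-dipolar cycloaddition of an azomethine ylide to an alkyne.

The ylide partner is `C/[N+:9]([CH2-:7])=[CH:8]\C#N`. Its three-atom backbone runs from C7 through N9 to C8. C7 is a methylene end with two hydrogens and a formal negative charge, and it is bonded to N9. N9 bears the formal positive charge and a methyl group, and it is joined to C8 by a double bond. C8 carries one hydrogen and a cyano group.

The other partner, `C[C:4]#[C:3]Br`, is an alkyne with two reacting carbons and a substituent on each. C3 carries a bromine atom and C4 carries a methyl group, and neither carbon bears a hydrogen.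

The labels fix the way the two molecules are joined. C8-C3 links the ylide carbon that holds the cyano group to the alkyne carbon that holds bromine. C7-C4 links the methylene end to the alkyne carbon that holds the methyl group. Each of the four carbons C3, C4, C7 and C8 therefore gains one new bond to carbon. C7 is the one carbon among them with only hydrogens as substituents. The other three each hold a group: cyano on C8, bromine on C3, methyl on C4.

Every atom of both partners ends up in one molecule, and the drawn reaction breaks no bond outright. The product is `C[N:9]1[CH2:7][C:4](C)=[C:3](Br)[C@H:8]1C#N`, with a ring of five atoms running N9, C7, C4, C3, C8 and back to N9. In this ring N9 still bears its methyl group and is joined by single bonds to C7 and C8, and the formal charges of the ylide are gone. C7 is now a ring methylene group. C4 and C3 are the two ends of the ring's double bond, C4 with its methyl group and C3 with its bromine atom. C8 holds its hydrogen and its cyano group and is drawn as a stereocentre, flanked in the ring by N9 and C3.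

How far a bond has come means the share that it has made of its change in Wiberg bond order between the path's two ends; energies are electronic, at B3LYP-D3(BJ)/def2-SVP, in the gas phase, counted from the complex of the two partners. The barrier comes to 6.9 kcal/mol, the reaction energy to -72.3 kcal/mol. The saddle point in numbers: C8-C3 2.51 Å (bond order 0.18) and C7-C4 2.46 Å (bond order 0.20). At the saddle point the two forming bonds have come 19% of their way on the mean; its class, 123 steps computed alike, has a median of 21%, with eight of ten from 15% to 23%: this step lies inside that span. These steps split at their median reaction energy, -67.2 kcal/mol: the more downhill half has its saddle points at a median of 19%, the other half at 22%: in this class the bonds have come less far at the saddle points of the more downhill steps; this step is of the more downhill half. Three classes computed alike, in the order of their median reaction energies, each with that median and with the median of how far the bonds have come at its saddle points: this step's class, 123 steps: -67.2 kcal/mol, 21%; a [2+2] cycloaddition of a ketene with a carbonyl compound to a beta-lactone, 342 steps: -30.7 kcal/mol, 34%; a loss of carbon monoxide from a pyrrole-2,3-dione to an imidoylketene, 49 steps: +39.7 kcal/mol, 75%. Eight of ten or more of the steps of this step's class keep within 6 points of its median; allow for as much on a next step of the class; less far the more downhill that next step is. At the more reliable ωB97M-V/def2-TZVP the median reaction energy for the loss of carbon monoxide from a pyrrole-2,3-dione to an imidoylketene would be about +31 kcal/mol in place of +39.7 kcal/mol.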